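In `COC/[C:8](C)=[S+:9]/[O-:5].COC(=O)[CH:3]=[CH2:2]>>COC[C@:8]1(C)[S:9][O:5][CH2:2][C@H:3]1C(=O)OC`, the bonds that have to be made are C8-C3 and O5-C2, while C8-S9 and C3-C2 each drop to a single bond. The step drawn here, read from left to right, is a 1,3-dipolar cycloaddition of a sulfine (a thiocarbonyl oxide) to an alkene. The sulfine is `COC/[C:8](C)=[S+:9]/[O-:5]`. Its carbon C8 carries a methyl group and a methoxymethyl group and is joined by a double bond to S9; S9 bears a positive formal charge and carries O5, which bears a negative formal charge. The alkene is methyl acrylate, `[CH2:2]=[CH:3]C(=O)OC`. Its C3 carries the methyl ester group and one hydrogen, and its C2 is the methylene end. The labels pair the ends of the two molecules: C8 of the sulfine meets C3, the carbon with the ester group, and O5 meets the methylene end C2. No bond is broken outright: S9 stays between C8 and O5, and S9-O5 is drawn as a single bond on both sides of the arrow. At the saddle point the reacting atoms form a ring of five atoms, and the shape is exo, with the ester carbonyl group s-trans to the C3-C2 double bond. The product, `COC[C@:8]1(C)[S:9][O:5][CH2:2][C@H:3]1C(=O)OC`, holds a new saturated ring of five atoms with sulfur and oxygen side by side. In it C8 is a stereocentre bearing the methyl group, the methoxymethyl group, S9 and C3; C3 is a stereocentre bearing the ester group and one hydrogen; C2 is a methylene group bound to O5; and S9 and O5 carry zero formal charge. Barriers from the separated molecules, in electronic energy, in the gas phase, on geometries optimised at B3LYP-D3(BJ)/def2-SVP. 20.0 kcal/mol at M06-2X/def2-TZVP, 20.4 kcal/mol at ωB97M-V/def2-TZVP: this step's barrier moves by +0.4 kcal/mol between the two. For that change the class's median is +0.3 kcal/mol over 435 steps computed alike; eight of ten lie between -0.3 kcal/mol and +0.8 kcal/mol; this step lies inside that span. A small median move, +0.3 kcal/mol: what counts on a next step of this class computed alike is the allowance, 0.6 kcal/mol around the barrier at M06-2X/def2-TZVP with the median added: it held in eight of ten or more of these steps. For this step the sum is 20.3 kcal/mol and the barrier at ωB97M-V/def2-TZVP 20.4 kcal/mol: 0.1 kcal/mol apart, within the allowance; with nothing added the two barriers lie 0.4 kcal/mol apart; this step is itself among the 435 steps counted.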